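`COC(=O)[C:6]1=[C:7](C)[CH2:3][S@:9](=O)[O:5][CH2:2]1>>COC(=O)[C:6]([C:7](C)=[CH2:3])=[CH2:2].O=[S:9]=[O:5]`

`C[C:7]1=[C:6](c2ccccc2F)[CH2:2][O:5][S@:9](=O)[CH2:3]1>>C[C:7]([C:6](c1ccccc1F)=[CH2:2])=[CH2:3].O=[S:9]=[O:5]`

The two reactions drawn here belong to one class: read from left to right, each is a retro-hetero-Diels-Alder loss of sulfur dioxide from a sultine to a diene.

One change between the two: C6 carries a methoxycarbonyl group in the methoxycarbonyl member and a 2-fluorophenyl group in the 2-fluorophenyl member. Each reactant is a six-membered ring, read around as C2, C6, C7, C3, S9, O5. C6 and C7 share the ring's double bond, and C7 carries a methyl group. C2 and C3 are methylene carbons: C2 links C6 to O5, and C3 links C7 to S9. S9 also carries an oxygen outside the ring, and that oxygen stays on it.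

The drawn bond changes are the same for both members. Two bonds break, C3-S9 and C2-O5, and no new pair of atoms gets joined. Bonds already there change too: C7-C6 drops to a single bond, C3-C7 rises to a double bond, C6-C2 rises to a double bond, and O5-S9 rises to a double bond.

The changed group sits on C6, a reacting atom that keeps all its neighbours and trades C7 for C2 as its double-bond partner. C6 is one bond from C2 and two bonds from C3. In the methoxycarbonyl member, the carbonyl carbon of the ester is bonded to C6. In the 2-fluorophenyl member, a benzene ring is bonded to C6, with fluorine on the ring carbon next to the point of attachment.

The products are sulfur dioxide, built from S9, O5 and the oxygen outside the ring, and an open-chain diene with methylene ends C2 and C3. Its inner carbons are C7, with the methyl group, and C6, with the varied group.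

The level B3LYP-D3(BJ)/def2-SVP and the gas phase apply to every barrier here; the geometries come from B3LYP-D3(BJ)/def2-SVP for both kinds of energy, the harmonic frequencies from the same level; a barrier means, for both members, the height above the reactant at its lowest located minimum; gaps of 1.0 kcal/mol or less are left uncalled; to get the zero-point-corrected energy, the harmonic vibrations' zero-point energy is added to the electronic energy. The members are compared by their exo transition states, and the endo ones are left out.

In electronic energy the barrier is 18.9 kcal/mol for the methoxycarbonyl member and 20.8 kcal/mol for the 2-fluorophenyl member: the methoxycarbonyl member has the lower barrier, by 1.9 kcal/mol.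

In the zero-point-corrected energy, the methoxycarbonyl member has a barrier of 17.3 kcal/mol and the 2-fluorophenyl member one of 19.0 kcal/mol; the gap is 1.7 kcal/mol, and the lower barrier is the methoxycarbonyl member's.

With the change of the kind of energy the methoxycarbonyl member's barrier moves by -1.6 kcal/mol and the 2-fluorophenyl member's by -1.8 kcal/mol; the 2-fluorophenyl member's barrier less the methoxycarbonyl member's makes a gap of +1.9 kcal/mol before the change and of +1.7 kcal/mol after, a move of 0.2 kcal/mol.

Across 306 counted pairs of 266 reactions in this class, a single barrier moves by a median of 1.7 kcal/mol, the gap of a pair by a median of 0.1 kcal/mol, signs left aside; eight of ten gaps stay within 0.2 kcal/mol; taken over the 158 pairs whose gap is called in electronic energy: the same order in the zero-point-corrected energy in 156, the other order in none, too close to call in 2; the class's count takes in this pair too.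

Should a further pair of this class come up, what the gap is in electronic energy serves as the estimate in the zero-point-corrected energy, and eight of ten stay within 0.2 kcal/mol of that; the barriers themselves move at least twice as far: 1.7 kcal/mol in the median against 0.1 kcal/mol; the 0.2 kcal/mol comes from the spread of the gaps' moves and says nothing of the error of the harmonic treatment.

With 0.2 kcal/mol, the move of this pair's gap lies within the allowance of 0.2 kcal/mol; the order of the two holds, with the methoxycarbonyl member the lower in electronic energy as in the zero-point-corrected energy.

How often such an estimate holds was counted on some computed cases of the class; for further cases it may hold less often.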